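In `C/C(N)=[C:5](N)/[C:1]([OH:3])=[CH:7]\C>>[H]/[O+:3]=[C-:1]\[CH:7](C)/[C:5](N)=C(/C)N` the bond to make is C5-C7 and the bond to break is C1-C5. This step is classed by the bonds that change in it: a carbon-carbon bond forms, a carbon-carbon bond breaks, a carbon-oxygen single bond becomes a double bond and a carbon-carbon double bond becomes a single bond; the other members are steps that start from one molecule, taken from a public data set and computed anew, that share this pattern. In the steps of one class the same bonds change and the same ones share an atom; the members have at most 10 non-hydrogen atoms.

Reactant first: a neutral open-chain dienol with no ring, its two carbon-carbon double bonds starting from the neighbouring atoms C1 and C5. C1 bears the hydroxyl group on O3 and has its double bond to C7. C7 carries one hydrogen and a methyl group. C5 carries an amino group and has its double bond to an unlabelled carbon, which bears a second amino group and a second methyl group. Reading the two sides against each other, the alkenyl unit built on C5 changes its point of attachment from C1 to the neighbouring C7. Alongside that shift, C1-O3 rises to a double bond and C1-C7 drops to a single bond. At the saddle point C1, C5 and C7 form a ring of three atoms, and O3 lies outside it. New in the product: C7 is a saturated carbon bonded to C1 and C5, and C1 has two neighbours, C7 and O3, with a formal minus charge. O3 bears its hydrogen and a formal plus charge.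

Gas phase, electronic energies, barriers from the minimum at the reactant end of the path; the geometries come from B3LYP-D3(BJ)/def2-SVP. The barrier of this step: 64.5 kcal/mol at B3LYP-D3(BJ)/def2-SVP; 66.0 kcal/mol at ωB97M-V/def2-TZVP; the move, +1.5 kcal/mol. For that change the class's median is -2.7 kcal/mol over 73 steps computed alike; eight of ten lie between -4.4 kcal/mol and -0.3 kcal/mol; this step lies over the upper end of that span. Take the barrier at B3LYP-D3(BJ)/def2-SVP of a next step computed alike and add the median of its class; the barrier at ωB97M-V/def2-TZVP should lie within 2.4 kcal/mol of that: of the steps counted, eight of ten or more bear that out. Left as it stands, this step's 64.5 kcal/mol at B3LYP-D3(BJ)/def2-SVP lies 1.5 kcal/mol from its barrier at ωB97M-V/def2-TZVP; the sum with the median, 61.8 kcal/mol, is 4.2 kcal/mol off, outside the allowance; here the barrier at B3LYP-D3(BJ)/def2-SVP taken as it is lies nearer than the sum. The 73 steps counted include this step.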